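Put yourself where the forecaster stood. It saw the structures, the bonds that change, the level, the medium and the question; it saw no number of the calculation, no energy and no length. Here is what it had, and what you have now: `CC(C)c1c[c:1]([O:2][CH2:8][CH:9]=[CH2:11])[cH:3][cH:6][cH:5]1>>CC(C)C1=C[C:1](=[O:2])[C@H:3]([CH2:11][CH:9]=[CH2:8])[CH:6]=[CH:5]1`.

What can you read off? On the left stands a six-membered ring with an isopropyl group. At C1 of that ring sits O2, which carries a three-carbon chain running C8, C9, C11, with a double bond between C9 and C11. C3 is the ring carbon next to C1. On the right, C11 sits on C3, and O2 is attached to C1 alone. C3-C11 forms and O2-C8 breaks. C1-O2 rises to a double bond, C8-C9 rises to a double bond and C9-C11 drops to a single bond. In the ring, C3-C1 drops to a single bond, C3-C6 drops to a single bond and C6-C5 rises to a double bond. The step drawn here, read from left to right, is a Claisen-type [3,3]-sigmatropic rearrangement of an allyl vinyl or allyl aryl ether, sulfide or amine. The forecaster was also given the path: it is the boat, with the six atoms of the ring in which the bonds form and break lying roughly as in the boat form of cyclohexane.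

What would you reason from there? The forecaster reasoned that the step would cost the ring its aromatic character. It expected the barrier to stand above that of an all-aliphatic allyl vinyl ether for that reason. It also expected the boat to add a cost of its own through eclipsing between the allyl carbons and the ring. The forecaster judged the isopropyl group to be mainly a spectator. The forecaster inferred a figure for the barrier from these costs. It judged the product to lie uphill of the ether. The forecaster concluded that the transition state should therefore be central. For the lengths, the forecaster pictured O2-C8 as appreciably stretched at the saddle point. It reasoned that C3-C11 would still be long, since the ring carbon should resist pyramidalising until the ring had given up its aromatic character.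

Now to the calculation, and to the new bond. It closes at a C3-C11 distance of 1.56 Å at the product end of the path, and the optimised saddle point has a C3-C11 distance of 2.28 Å at the transition state. The forecast of 2.25 Å for C3-C11 proved 0.03 Å too short, which counts as a hit.

And the bond that goes? It starts from an O2-C8 distance of 1.42 Å at the reactant end of the path and stands at an O2-C8 distance of 2.19 Å at the transition state. The forecast of 1.93 Å for O2-C8 proved 0.26 Å too short.

You need one convention for the next question: bond orders are Wiberg bond orders in the IAO basis and charges are IAO charges, at B3LYP-D3(BJ)/def2-SVP. How far has each bond come? The saddle point carries a C3-C11 bond order of 0.34 at the transition state and an O2-C8 bond order of 0.26. Put as progress, C3-C11 has made 36% of its change in bond order, and O2-C8 has made 73% of its change in bond order. O2-C8 is further along than C3-C11 at the transition state. Around these two, you find a C1-O2 bond order of 1.46 at the transition state and a C8-C9 bond order of 1.53, and beside them stand a C9-C11 bond order of 1.43 and a C3-C1 bond order of 1.17. On average the two forming and breaking bonds stand at 54% of their change in bond order. The blind forecast that the transition state would be central holds: this is a central transition state. The path has a single stage.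

What happens to the charge on the two atoms of the breaking bond? For O2 the calculation has -0.33 e on O2 at the reactant end of the path and -0.46 e on O2 at the transition state. C8 shows -0.04 e on C8 at the reactant end of the path and -0.16 e on C8 at the transition state.

Now for energies. Unless something else is named, an energy here is an electronic energy at ωB97M-V/def2-TZVP on geometries from B3LYP-D3(BJ)/def2-SVP in the gas phase and a barrier is counted from the minimum at the reactant end of the path. This step's numbers are for its boat transition state, which lies above the chair. How do the two ends of the path compare? Between them lies an 8.6 kcal/mol reaction energy in electronic energy between the minima at the two ends of the path at ωB97M-V/def2-TZVP//B3LYP-D3(BJ)/def2-SVP in the gas phase.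

And how high is the barrier? With the saddle point and the minima on both sides kept as optimised at B3LYP-D3(BJ)/def2-SVP, the barrier in electronic energy above the minimum at the reactant end of the path in the gas phase comes to 37.2 kcal/mol at B3LYP-D3(BJ)/def2-SVP, 34.9 kcal/mol at B3LYP-D3(BJ)/def2-TZVP, 46.4 kcal/mol at M06-2X/6-31G(d), 40.9 kcal/mol at PBE0-D3(BJ)/def2-SVP and 44.1 kcal/mol at ωB97M-V/def2-TZVP. The blind forecast of 37.0 kcal/mol for the barrier in electronic energy above the minimum at the reactant end of the path at ωB97M-V/def2-TZVP//B3LYP-D3(BJ)/def2-SVP in the gas phase proved 7.1 kcal/mol too low.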